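`N[N@H+:2](/[N:4]=[CH:1]\[CH2-:7])[CH3:5]`

Let us start with the bonds, class. C7-C5 forms and C5-N2 breaks: those are the two changes you can read straight off the drawing. Here is the whole step with its labels: `N[N@H+:2](/[N:4]=[CH:1]\[CH2-:7])[CH3:5]>>N[NH:2]/[N:4]=[CH:1]\[CH2:7][CH3:5]`.

Look at the reactant, `N[N@H+:2](/[N:4]=[CH:1]\[CH2-:7])[CH3:5]`. Where do the formal charges sit? The positive one is on N2, which carries the methyl carbon C5, a hydrogen and an amino group. The negative one is on C7, the methylene end. Between these two atoms lie C1 and N4. What has to happen, then? The methyl group leaves N2 and arrives at C7, and both formal charges are gone in the product `[CH3:5][CH2:7]/[CH:1]=[N:4]\[NH:2]N`, where C5 stands at the end of a carbon chain and N2 keeps its hydrogen.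

The saddle point for this methyl shift, and the minima on both sides of it, were optimised at B3LYP-D3(BJ)/def2-SVP. The other levels are single points on those geometries. That leaves you with questions. How high is the barrier for moving the methyl group? And how far does the number differ once you go to another level?

You need a convention for the energies at this point: what follows is electronic energy at B3LYP-D3(BJ)/def2-SVP in the gas phase wherever nothing else is named, with each barrier counted from the minimum at the reactant end of the path.

Take the shifts one level at a time, starting with the level that keeps the basis set. For the methyl shift, going from B3LYP-D3(BJ)/def2-SVP to B3LYP/def2-SVP//B3LYP-D3(BJ)/def2-SVP, in electronic energy in the gas phase, moves the barrier, counted from the minimum at the reactant end of the path, by 0.4 kcal/mol, which counts as about the same. What about the next level? Here going from B3LYP-D3(BJ)/def2-SVP to M06-2X/def2-TZVP//B3LYP-D3(BJ)/def2-SVP, in electronic energy in the gas phase, raises the barrier, counted from the minimum at the reactant end of the path, by 8.4 kcal/mol. And for the remaining one, going from B3LYP-D3(BJ)/def2-SVP to ωB97M-V/def2-TZVP//B3LYP-D3(BJ)/def2-SVP, in electronic energy in the gas phase, raises the barrier, counted from the minimum at the reactant end of the path, by 8.0 kcal/mol.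

Now you can have the barriers themselves, in the same order of levels. For this one saddle point, on the geometries optimised at B3LYP-D3(BJ)/def2-SVP, the saddle point's and those of the minima on both sides, the barrier in electronic energy above the minimum at the reactant end of the path in the gas phase comes to 35.5 kcal/mol at B3LYP-D3(BJ)/def2-SVP, 35.8 kcal/mol at B3LYP/def2-SVP, 43.9 kcal/mol at M06-2X/def2-TZVP and 43.5 kcal/mol at ωB97M-V/def2-TZVP.

The reaction energies get a paragraph of their own. How does the product minimum stand relative to the reactant minimum? The geometry's own level yields a reaction energy of -36.7 kcal/mol in electronic energy between the minima at the two ends of the path at B3LYP-D3(BJ)/def2-SVP in the gas phase. Next in the order comes a reaction energy of -38.1 kcal/mol in electronic energy between the minima at the two ends of the path at B3LYP/def2-SVP//B3LYP-D3(BJ)/def2-SVP in the gas phase. After that you have a reaction energy of -33.4 kcal/mol in electronic energy between the minima at the two ends of the path at M06-2X/def2-TZVP//B3LYP-D3(BJ)/def2-SVP in the gas phase. The remaining entry is a reaction energy of -34.5 kcal/mol in electronic energy between the minima at the two ends of the path at ωB97M-V/def2-TZVP//B3LYP-D3(BJ)/def2-SVP in the gas phase.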